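`C[C:8]#[CH:6].COC(OC)[S:2][OH:5]>>COC(OC)[S@:2](/[CH:6]=[CH:8]/C)=[O:5]`

`C[C:8]#[CH:6].COc1ccc([S:2][OH:5])cc1>>COc1ccc([S@@:2](/[CH:6]=[CH:8]/C)=[O:5])cc1`

The pair shown is made of two reactions of a single class: from left to right as drawn, a syn addition of a sulfenic acid to an alkyne over five centres, giving the vinyl sulfoxide each time.

The single change between the two reactions is the group on S2: a dimethoxymethyl group in the dimethoxymethyl member, a 4-methoxyphenyl group in the 4-methoxyphenyl member. In the dimethoxymethyl member that group is one carbon bearing a hydrogen and two methoxy groups. In the 4-methoxyphenyl member it is a six-membered benzene ring, joined to S2 through one ring carbon, with a methoxy group on the ring carbon para to that one. The left-hand side of each reaction holds two molecules: an alkyne, with C6 as its terminal carbon and C8 as the carbon that bears the methyl group, and a sulfenic acid, in which S2 carries O5 and O5 carries H5. The right-hand side holds one molecule, a vinyl sulfoxide. In both members it has two bonds that the left-hand side lacks, C6-S2 and C8-H5, and the O5-H5 bond is gone. The C8-C6 triple bond of the left-hand side stands as a double bond on the right, and the sulfur-oxygen bond, single on the left, is drawn double. On each side the changed group sits on S2 itself, an atom whose bonds change, and on the right-hand side S2 joins it to C6.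

A difference of 1.0 kcal/mol or less is too close to call; above that, the lower reaction energy is the more negative or less positive one; right-hand side less left-hand side, taken between the separate, relaxed molecules of the two sides: that is either member's reaction energy; the same structures, those optimised at B3LYP-D3(BJ)/def2-SVP, are used at both levels; gas phase and electronic energy are common to the four reaction energies.

At M06-2X/def2-TZVP the reaction energy of the dimethoxymethyl member is -25.0 kcal/mol and that of the 4-methoxyphenyl member -25.7 kcal/mol; with a difference of 0.7 kcal/mol no lower member is named.

For the reaction energy at ωB97M-V/def2-TZVP the calculation returns -28.0 kcal/mol for the dimethoxymethyl member and -29.1 kcal/mol for the 4-methoxyphenyl member, so that the 4-methoxyphenyl member lies 1.1 kcal/mol lower.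

The difference, the 4-methoxyphenyl member's reaction energy less the dimethoxymethyl member's, is what a formal exchange would cost or give: the 4-methoxyphenyl member's reaction forwards together with the dimethoxymethyl member's backwards.

Putting ωB97M-V/def2-TZVP in place of M06-2X/def2-TZVP shifts the dimethoxymethyl member's reaction energy by -3.0 kcal/mol and the 4-methoxyphenyl member's by -3.4 kcal/mol; the difference between the two changes by 0.4 kcal/mol, from -0.7 kcal/mol to -1.1 kcal/mol.

For 217 pairs from 172 reactions of the class, 0.2 kcal/mol is the median size of a difference's change, 2.9 kcal/mol that of a reaction energy's shift; in eight pairs out of ten the change is 0.6 kcal/mol or less; a lower member is named at M06-2X/def2-TZVP in 139 pairs; at ωB97M-V/def2-TZVP that member stays lower in 132, gives way in none, and the call is too close in 7; this pair was itself counted.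

If the pair is a new one of this class, the difference at M06-2X/def2-TZVP serves as the estimate at ωB97M-V/def2-TZVP, to within 0.6 kcal/mol eight times out of ten; of the 139 ranked pairs the ranking survives in 132; one reaction energy alone shifts by 2.9 kcal/mol in the median, at least double the 0.2 kcal/mol of a difference; whether either level is right in itself, these counts do not say.

This pair: a change of 0.4 kcal/mol in the difference, within the 0.6 kcal/mol that covers eight pairs in ten; and a ranking is possible at ωB97M-V/def2-TZVP (the 4-methoxyphenyl member lower) but not at M06-2X/def2-TZVP.

How often such an estimate holds was counted on some computed cases of the class; for further cases it may hold less often.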